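`O=[C:2]=[C:8](F)F.CC[C:4]#[C:3]C[Si](C)(C)C`

The bonds to be made are C8-C3 and C2-C4, in `O=[C:2]=[C:8](F)F.CC[C:4]#[C:3]C[Si](C)(C)C>>CC[C:4]1=[C:3](C[Si](C)(C)C)[C:8](F)(F)[C:2]1=O`. As drawn, from left to right, this step is a [2+2] cycloaddition of a ketene with an alkyne to a cyclobutenone. One partner is difluoroketene: C2 is double-bonded both to the oxygen and to C8, and C8 carries two fluorine atoms and no hydrogen. The other partner is an unsymmetrical internal alkyne, in which C4 and C3 are joined by a triple bond. C4 carries an ethyl group, and C3 carries a methylene group bonded to the silicon of a trimethylsilyl group. No atom leaves either partner, and the product contains every atom of both. That product is a four-membered carbocycle with a ketone carbonyl and one ring double bond. C8-C3 is a new bond between the carbon bearing the two fluorine atoms and the carbon bearing the silylmethyl group. C2-C4 is a new bond between the carbonyl carbon and the carbon bearing the ethyl group. C8-C2 drops to a single bond. C4-C3, a triple bond in the alkyne, is a double bond in the product. Both levels are run on one set of geometries, from B3LYP-D3(BJ)/def2-SVP; the energies are electronic, in the gas phase; by reaction energy is meant the difference between the separate, relaxed molecules of the two sides. At B3LYP/def2-SVP this step's reaction energy is -71.9 kcal/mol; at B3LYP-D3(BJ)/def2-SVP it is -79.3 kcal/mol; that is a shift of -7.4 kcal/mol. Among the 108 steps counted for this class, the shift has its median at -6.2 kcal/mol; -8.9 kcal/mol to -4.2 kcal/mol holds eight of ten; this step, not one of those counted, lies inside that span. With a further step of this class in hand, the reaction energy at B3LYP-D3(BJ)/def2-SVP is estimated as the one at B3LYP/def2-SVP less 6.2 kcal/mol; 2.7 kcal/mol is the margin, that span's farthest reach from its median; what the margin covers is the shift's spread among the counted steps, not the error of either level. Applied to this step, the rule turns -71.9 kcal/mol into -78.1 kcal/mol (less 6.2 kcal/mol); at B3LYP-D3(BJ)/def2-SVP the calculation gives -79.3 kcal/mol, a gap of 1.2 kcal/mol, inside the margin; taken over unchanged, the value at B3LYP/def2-SVP would lie 7.4 kcal/mol from the one at B3LYP-D3(BJ)/def2-SVP.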